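Groups on and next to the reacting atoms, as drawn in `C[C:9]1=[N+:4]([O-:5])CCC1.C[N:6]=[CH2:1]>>C[C@:9]12CCC[N:4]1[O:5][CH2:1][N:6]2C`: a methyl group and a ring methylene on C9, a ring methylene and O5 on N4, a methyl group on N6, two hydrogens on C1. The step drawn here, read from left to right, is a 1,3-dipolar cycloaddition of a nitrone to an imine. The nitrone, `C[C:9]1=[N+:4]([O-:5])CCC1`, is a five-membered ring made of C9, N4 and three methylene carbons. C9 and N4 share the double bond; N4 bears the formal positive charge and O5, bonded to N4 alone, the formal negative one. C9 carries no hydrogen. The imine, `C[N:6]=[CH2:1]`, is a small open molecule: C1 is a methylene end, double-bonded to N6, and N6 holds the methyl group.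

Two bonds form, C9-N6 and O5-C1: the ring carbon of the nitrone bonds to the imine nitrogen, and the nitrone oxygen bonds to the imine carbon. C9-N4 drops to a single bond, and N6-C1 drops to a single bond. No bond breaks. The transition state is endo, and in it the reacting atoms form a ring of five atoms. The product, `C[C@:9]12CCC[N:4]1[O:5][CH2:1][N:6]2C`, has a new ring running through C9, N4, O5, C1 and N6, and this ring shares C9-N4 with the original ring. C9 is now a stereocentre bearing the methyl group, a ring methylene, N4 and N6; N4 and O5 are neutral; C1 is a methylene between O5 and N6, and N6 bears C1, C9 and its methyl group.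

Electronic energies in the gas phase, barriers from the separated molecules; both levels on geometries from B3LYP-D3(BJ)/def2-SVP. This step's barrier is 8.0 kcal/mol at B3LYP-D3(BJ)/def2-SVP and 13.1 kcal/mol at B3LYP-D3(BJ)/def2-TZVP: it moves by +5.1 kcal/mol. In its class, 47 steps computed alike, the same change comes to +5.0 kcal/mol in the median and to between +4.0 kcal/mol and +6.0 kcal/mol in eight of ten: this step lies inside that span. For a next step of this class computed alike: add the class's median to the barrier at B3LYP-D3(BJ)/def2-SVP and allow for 1.0 kcal/mol: in eight of ten or more of these steps the sum lay that near the barrier at B3LYP-D3(BJ)/def2-TZVP. On this step itself 8.0 kcal/mol with the median added gives 13.0 kcal/mol, 0.1 kcal/mol from the 13.1 kcal/mol at B3LYP-D3(BJ)/def2-TZVP: within that allowance; taken as it is, the barrier at B3LYP-D3(BJ)/def2-SVP misses that at B3LYP-D3(BJ)/def2-TZVP by 5.1 kcal/mol; this step is one of the 47 steps counted.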